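`Br[C:1]([CH:7]=[CH2:4])=[CH2:2].O=C/[CH:8]=[CH:6]/Cl`

Six atoms make up the ring in which the bonds change: C2, C1, C7 and C4 belong to one molecule, C8 and C6 to the other. The diene is `Br[C:1]([CH:7]=[CH2:4])=[CH2:2]`, an open chain of four carbons with double bonds at its two ends. C2 and C4 are its methylene ends, C7 is an inner carbon that carries one hydrogen, and C1 is the inner carbon that carries the bromine atom. The bromine therefore stands directly on the ring of reacting atoms, next to C2 and next to C7. The other molecule is `O=C/[CH:8]=[CH:6]/Cl`, an alkene whose two carbons each carry one hydrogen and one group. C8 bears the formyl group and C6 bears the chlorine atom, and the two groups stand trans across the double bond as drawn. The whole change reads `Br[C:1]([CH:7]=[CH2:4])=[CH2:2].O=C/[CH:8]=[CH:6]/Cl>>O=C[C@@H:8]1[CH2:2][C:1](Br)=[CH:7][CH2:4][C@H:6]1Cl`. It runs through a single transition state, which is exo and has the diene s-cis. Two new carbon-carbon bonds form, C4-C6 and C2-C8, and they join the methylene ends of the diene to the two alkene carbons. In the same step C7-C1 rises to a double bond, while C4-C7, C1-C2 and C6-C8 each drop to a single bond. No bond breaks outright. The product is `O=C[C@@H:8]1[CH2:2][C:1](Br)=[CH:7][CH2:4][C@H:6]1Cl`, a cyclohexene with its one ring double bond between C1 and C7. The bromine atom stays on C1 and is now a vinylic substituent of the ring. The formyl group stays on C8 and the chlorine atom on C6, on neighbouring ring carbons that are both stereocentres as drawn. C2 and C4 are ring methylene groups, and C2 separates C8 from C1. A card of this reaction's class is counted over 50 reactions that we have computed ourselves, each with a path that joins its two ends; each is, as drawn, a Diels-Alder reaction; all of them are computed here along the path that puts the dienophile's carbonyl, cyano or nitro group exo (away from the diene's inner carbons) and places the carbon that bears it 1,3 to the diene's substituted carbon on the new ring, and pair a 2-substituted open-chain diene with an (E)-1,2-disubstituted alkene. At ωB97M-V/def2-TZVP//B3LYP-D3(BJ)/def2-SVP in the gas phase, all energies are electronic; a barrier counts from the separated molecules. The card's barriers have a median of 19.4 kcal/mol; eight of ten lie between 16.4 kcal/mol and 24.2 kcal/mol. How far such an estimate carries, the members show: left out in turn and given the median of the others, they are missed by 2.6 kcal/mol on the mean; for 54% of them the estimate lies within two kcal/mol. Left out in its turn, this reaction is given 19.4 kcal/mol. The calculation gives a barrier of 19.0 kcal/mol. This barrier lies inside the span in which eight of ten of the card's barriers lie. The estimate came out 0.4 kcal/mol too high, a miss smaller than the card's mean error of 2.6 kcal/mol. At the saddle point, for C4-C6 eight of ten of the card's reactions have 2.07 Å to 2.18 Å, the card estimates 2.13 Å, and the calculation gives 2.11 Å; for C2-C8 eight of ten of the card's reactions have 2.26 Å to 2.47 Å, the card estimates 2.38 Å, and the calculation gives 2.43 Å. Judged by how far the bond changes have come, the transition state is early.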